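Bonds to break in `O=[N+]([O-])[C@H]1[C@H](C(F)(F)F)[C@@H:6]2[CH:2]=[CH:3][C@H:4]1[N:5]=[N:9]2>>O=[N+]([O-])[C@H]1[C@H](C(F)(F)F)[CH:6]=[CH:2][CH:3]=[CH:4]1.[N:5]#[N:9]`: C4-N5 and N9-C6, and none forms between atoms that start apart. The starting molecule is a single neutral compound built on a ring of six carbons: C4, C3, C2, C6 and two unlabelled carbons, with a double bond between C2 and C3. N5 sits on C4, N9 sits on C6, and N5 and N9 share a double bond, so C4, N5, N9, C6, C2 and C3 close a six-membered ring too. C4 and C6 each carry one hydrogen. The unlabelled carbon next to C4 bears a nitro group, drawn with a positive nitrogen and a negative oxygen, plus one hydrogen. The unlabelled carbon next to C6 bears a trifluoromethyl group plus one hydrogen, and these two substituted carbons are bonded to each other. With the two carbon-nitrogen bonds gone, N5-N9 rises to a triple bond, and the two nitrogens leave as dinitrogen. The carbon ring that remains is a diene: C4-C3 rises to a double bond, C6-C2 rises to a double bond, and C2-C3 drops to a single bond, with C4 and C6 each bearing one hydrogen and no nitrogen.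

This reaction's class has a card (a summary in numbers, counted over reactions of one class), which rests on 49 reactions of our own computing; each is, as drawn, a retro-Diels-Alder loss of dinitrogen from the bridged adduct of an azine and an alkene or allene; they all start from the adduct of 3-methyl-1,2,4,5-tetrazine, pyridazine or a 1,2,4-triazine, and a monosubstituted alkene, an (E)-1,2-disubstituted alkene, a 1,1-disubstituted or trisubstituted alkene, or a cyclopropene; each holds 14 to 17 non-hydrogen atoms in all. At ωB97M-V/def2-TZVP//B3LYP-D3(BJ)/def2-SVP in the gas phase, all energies are electronic; a barrier counts from the minimum at the reactant end of the path. The card's barriers have a median of 11.2 kcal/mol; eight of ten lie between 9.3 kcal/mol and 12.3 kcal/mol. For a member left out, the estimate by the others' median lies 1.3 kcal/mol from its calculated barrier on the mean; it comes within two kcal/mol for 88% of the members. This reaction's own estimate, made without it, is 11.2 kcal/mol. The barrier that the calculation finds for this reaction is 8.7 kcal/mol. That lies under the lower end of the span of the card's middle eight tenths. The estimate is 2.5 kcal/mol too high; this miss is larger than the card's mean error, 1.3 kcal/mol. Of the two breaking bonds the card counts, in each reaction, the shorter and the longer; at the saddle point, for one breaking bond the card's middle eight tenths run from 1.77 Å to 1.82 Å (C4-N5, set beside the card's shorter ones; the two are equally long here), the card's estimate is 1.80 Å, the calculated length 1.81 Å; for the other breaking bond the card's middle eight tenths run from 1.81 Å to 1.86 Å (N9-C6, set beside the card's longer ones), the card's estimate is 1.83 Å, the calculated length 1.81 Å.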